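`C1CCC(/[CH:6]=[CH:2]\[O:3][CH2:8][C:5]#[CH:4])C1`

You start with the bonds to be made and broken, C6-C4 and O3-C8, and you find them in this reaction: `C1CCC(/[CH:6]=[CH:2]\[O:3][CH2:8][C:5]#[CH:4])C1>>C1CCC([C@H:6]([CH:4]=[C:5]=[CH2:8])[CH:2]=[O:3])C1`. As drawn, from left to right, this step is a propargyl Claisen-type [3,3]-sigmatropic rearrangement to an allene.

What do you have on the left? An ether: O3 joins the vinyl carbon C2 to the propargyl methylene carbon C8. C2 is double-bonded to C6, and C6 carries a cyclopentyl ring and one hydrogen. As drawn, the double bond C6-C2 is cis, with the cyclopentyl ring and O3 on the same side of it. Beyond C8 stands C5, triple-bonded to C4, the alkyne's terminal carbon with its one hydrogen.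

What do you have on the right? One molecule again, an aldehyde and an allene in one. Which bond is new? C6-C4 forms, joining the two ends of the chain C6, C2, O3, C8, C5, C4. Which bond is gone? O3-C8 breaks, and oxygen no longer links the two carbon fragments.

What happens at O3? C2-O3 rises to a double bond, which makes C2 the aldehyde carbon, and C6-C2 drops to a single bond. And at the alkyne? C8-C5 rises to a double bond, and C5-C4, triple on the left, is a double bond on the right. C5 is now the central allene carbon, and C8 is its methylene end. C6 is a stereocentre on the right, drawn with one configuration, and the left side has none.

The class is one in which one molecule becomes another; a reaction energy here is the product side's energy less the reactant side's, taken between the reactant and the product, each at its lowest located minimum; energies, geometries and harmonic frequencies alike come from B3LYP-D3(BJ)/def2-SVP, gas phase. This step's reaction energy: -25.2 kcal/mol in electronic energy, -25.8 kcal/mol with zero-point energy; the correction is -0.6 kcal/mol. Zero-point energy is what vibrations hold even at absolute zero; as many molecules leave as entered, and what changes is how stiff the vibrations are. Across all classes, over 14,077 computed steps in which one molecule becomes another (none larger than 26 non-hydrogen atoms), the correction has a median of 0.0 kcal/mol, and four in five lie between -0.9 kcal/mol and +1.8 kcal/mol; for a step whose class is not counted, that gives: the electronic reaction energy as it stands, margin 1.8 kcal/mol. In this one class 197 steps are counted: median correction -0.9 kcal/mol, four fifths of them between -1.2 kcal/mol and -0.3 kcal/mol; the step told here stands inside that range. On a further step of the class the estimate of the reaction energy with zero-point energy is its electronic reaction energy less 0.9 kcal/mol, give or take 0.6 kcal/mol (how far that range reaches from its median); neither margin says how accurate a reaction energy is at this level: each measures the spread of the correction. On this step the coarser rule adds nothing: -25.2 kcal/mol against -25.8 kcal/mol computed, 0.6 kcal/mol apart, inside the coarser rule's margin of 1.8 kcal/mol. By the class's rule the estimate is -25.2 kcal/mol less 0.9 kcal/mol, or -26.1 kcal/mol: a gap of 0.3 kcal/mol to the computed -25.8 kcal/mol, inside that rule's margin of 0.6 kcal/mol; here the class's rule comes nearer.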